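We start at the reactant end of the path, with every bond still as drawn on the left of the board. Here is the whole step: `[OH+]=[C:8]([CH:1]=[CH2:6])[C:2](c1ccoc1)=[CH2:4]>>O[C:8]1=[C:2](c2ccoc2)[CH2:4][CH2:6][CH+:1]1`. As drawn, from left to right, this step is a Nazarov cyclisation.

Let us walk round the left-hand structure atom by atom. C8 is the central carbon of the chain, and it carries the oxygen, which bears one hydrogen and the formal positive charge. C8 has two carbon neighbours, C1 and C2. C1 holds one hydrogen and is doubly bonded to C6, a methylene end. C2 holds the furan ring and is doubly bonded to C4, the other methylene end. The chain is open, with C6 at one terminus and C4 at the other.

Now the right-hand structure. The product contains a five-membered carbon ring. In that structure C6 and C4 are joined, C8 holds a hydroxyl group, C2 still holds the furan ring, and the formal positive charge stands on C1. Reading across the arrow, C6-C4 forms. C6-C1 drops to a single bond, C2-C4 drops to a single bond, the bond from C8 to its oxygen drops to a single bond, and C2-C8 rises to a double bond. The new bond is C6-C4. That is the bond we follow along the path.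

We fix our terms at this point: energies are given in electronic energy at B3LYP-D3(BJ)/def2-SVP in the gas phase, unless something else is named, and a barrier is counted from the minimum at the reactant end of the path. The charges are IAO charges and the bond orders are of Wiberg's kind, in the IAO basis.

Let us put our eyes on C6 and C4. 24% into the stretch of the path in which the bonds change, the electronic energy at B3LYP-D3(BJ)/def2-SVP in the gas phase stands at 7.0 kcal/mol above the minimum at the reactant end of the path; C6-C4 is 2.49 Å long (bond order 0.20).

Where does the transition state lie? The transition state lies at 40% of the stretch of the path in which the bonds change.

How high does it stand? The calculation gives a barrier of 8.5 kcal/mol in electronic energy above the minimum at the reactant end of the path at B3LYP-D3(BJ)/def2-SVP in the gas phase. Beside it stands a barrier of 10.1 kcal/mol in electronic energy above the minimum at the reactant end of the path at ωB97M-V/def2-TZVP//B3LYP-D3(BJ)/def2-SVP in the gas phase.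

How far has the bond change come at the transition state? Judged by how far the bond change has come at the transition state, 30% (under 40% early, over 60% late), the transition state is early; the per cent of the stretch says where it lies on the way, which is another measure. The path runs in one stage.

Where along the stretch does the change in C6-C4 reach its midpoint? C6-C4 is half changed at 54% of the stretch of the path in which the bonds change.

We go back to the pair C6 and C4 once more. 99% into the stretch of the path in which the bonds change, the electronic energy at B3LYP-D3(BJ)/def2-SVP in the gas phase stands at 20.5 kcal/mol below the minimum at the reactant end of the path; C6-C4 is 1.60 Å long (bond order 0.95). The point at 99% of that stretch is not the path's end: its energy stands 8.7 kcal/mol above the minimum at the product end of the path. The step carries a -29.2 kcal/mol reaction energy in electronic energy between the minima at the two ends of the path at B3LYP-D3(BJ)/def2-SVP in the gas phase.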